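Start with what sits around the carbonyl in this reaction: `C[C@@H:4]1[CH:9]=[C:6](c2ccc(F)cc2)[CH2:3][C:7]1=[O:8]>>C/[CH:4]=[CH:9]/[C:6](c1ccc(F)cc1)=[CH2:3].[C-:7]#[O+:8]`. C7 carries O8 as its carbonyl oxygen and is bonded to C4 and C3. C4 bears a methyl group, C3 is a methylene, and C9, next to C4, is double-bonded to C6, which holds the fluorophenyl group. The ring has five members.

What has to change? C4-C7 breaks and C3-C7 breaks, so C7 leaves with O8. C4-C9 and C6-C3 each rise to a double bond, C7-O8 rises to a triple bond, and C9-C6 drops to a single bond. What remains is the diene `C=C(/C=C/C)c1ccc(F)cc1`. As drawn, from left to right, this step is a cheletropic loss of carbon monoxide from a cyclic ketone to a diene.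

How high should the climb be? The forecaster reasoned that two strong bonds to the carbonyl carbon had to stretch at once. It thought the new diene had to twist before it could relax. The forecaster argued that the methyl and fluorophenyl groups would ease the climb by stabilising radical-like character at C4 and C3, though for C3 this is probably mistaken, since the fluorophenyl group sits on the middle carbon of the C3-C6-C9 allyl unit, where it can do little for a radical.

And what about the energy of the products? The forecaster reasoned that two carbon-carbon bonds would go in exchange for one new carbon-carbon pi bond and a much stronger carbon-oxygen bond. It expected the conjugation of the diene with the fluorophenyl group and the methyl to offset part of the cost. It concluded that the step would still cost energy.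

Now you can turn to the calculation. What follows is electronic energy at ωB97M-V/def2-TZVP on geometries from B3LYP-D3(BJ)/def2-SVP in the gas phase wherever nothing else is named, with each barrier counted from the reactant at its lowest located minimum. So how high is the climb? The calculation arrives at a barrier in electronic energy above the reactant at its lowest located minimum at ωB97M-V/def2-TZVP//B3LYP-D3(BJ)/def2-SVP in the gas phase that comes to 55.1 kcal/mol. The blind forecast of 48.0 kcal/mol for the barrier in electronic energy above the reactant at its lowest located minimum at ωB97M-V/def2-TZVP//B3LYP-D3(BJ)/def2-SVP in the gas phase lies 7.1 kcal/mol under the calculated value.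

Does that number depend on the method? Across the levels, the barrier in electronic energy above the reactant at its lowest located minimum in the gas phase, always with the saddle point and the minima on both sides as optimised at B3LYP-D3(BJ)/def2-SVP, comes to 53.1 kcal/mol at B3LYP-D3(BJ)/def2-SVP, 55.9 kcal/mol at PBE0-D3(BJ)/def2-TZVP, 61.2 kcal/mol at ωB97X-D/def2-SVP and 55.1 kcal/mol at ωB97M-V/def2-TZVP. Take the level of the geometries as your reference: going from B3LYP-D3(BJ)/def2-SVP to PBE0-D3(BJ)/def2-TZVP//B3LYP-D3(BJ)/def2-SVP, in electronic energy in the gas phase, raises the barrier, counted from the reactant at its lowest located minimum, by 2.8 kcal/mol. Likewise, going from B3LYP-D3(BJ)/def2-SVP to ωB97X-D/def2-SVP//B3LYP-D3(BJ)/def2-SVP, in electronic energy in the gas phase, raises the barrier, counted from the reactant at its lowest located minimum, by 8.1 kcal/mol.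

Where does the step lead? The step has a reaction energy of 24.3 kcal/mol in electronic energy between the minima at the two ends of the path at ωB97M-V/def2-TZVP//B3LYP-D3(BJ)/def2-SVP in the gas phase. The calculation also finds a reaction energy of 29.1 kcal/mol in electronic energy between the minima at the two ends of the path at B3LYP-D3(BJ)/def2-SVP in the gas phase. You also get a reaction energy of 24.8 kcal/mol in electronic energy between the separate, relaxed molecules of the two sides at ωB97M-V/def2-TZVP//B3LYP-D3(BJ)/def2-SVP in the gas phase. The blind forecast of 6.0 kcal/mol for the reaction energy in electronic energy between the separate, relaxed molecules of the two sides at ωB97M-V/def2-TZVP//B3LYP-D3(BJ)/def2-SVP in the gas phase lies 18.8 kcal/mol under the calculated value.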